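Here is the step, read off the structures: `c1cc(ccc1C(=O)Nc1c(c(O)ccc1)[C@@:7]([O-:8])([NH2+:11]CCC)OC)-c1ccccc1.[nH:6]1cccc[c:3]1=[O:5]>>[OH:8][C@@:7](c1c(cccc1O)NC(c1ccc(cc1)-c1ccccc1)=O)(OC)[NH:11]CCC.[c:3]1([OH:5])[n:6]cccc1`. What would one make of it with no number in hand? The forecaster reasoned that charge separation across only two atoms, N11 and O8, would be very costly in the gas phase. It thought the substrate would be a shallow, high-lying species, stabilised only by weak contacts with the pyridone and probably with the neighbouring phenol hydroxyl group. Collapsing that separation should release a great deal of energy, even after the supposed cost of what the forecaster mistook for the less favourable ring tautomer (in the gas phase the free hydroxypyridine is slightly more stable than the pyridone). The forecaster concluded that the barrier should be low. The forecaster argued that little heavy-atom motion would be needed because the ring of weak contacts would be assembled in the reactant. Zero-point loss in the two stretching modes should bring the free energy barrier down further.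

Which of the two protons would be further advanced? The forecaster reasoned that the alkoxide oxygen O8 was the strongest base present and that the pyridone N6-H6 bond was fairly acidic. H6 should therefore be the proton further on, with N6-H6 well stretched and H6 near the midpoint but closer to N6. The forecaster thought H11 would be less advanced. It reasoned that the ammonium was a strong acid and that O5 would gain basicity as the ring lost H6. H11 should therefore sit at a short contact distance from O5, bonded mainly to N11.

What do the structures fix for certain? As drawn, O8-H6 and H11-O5 form, while N11-H11 and N6-H6 break. What happens here is a proton relay by way of 2-pyridone that turns a zwitterionic tetrahedral adduct into the neutral one. And what do the energies mean? The neural network potential OrbMol v2 produced the energies and coordinates. Here the scale is gas-phase free energy (low modes treated after Grimme, 298 K, 1 atm), from the minimum on the reactant side; in that minimum the molecules lie together as a single complex.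

How high, then, is the climb? The computation yields a 4.0 kcal/mol barrier. The blind guess of 2.5 kcal/mol for the barrier came out 1.5 kcal/mol too low. The barrier starts from one conformer and arrangement of the partners, and a lower one may exist.

The bonds come next, one at a time. GFN2-xTB gave the Wiberg bond orders. Take N6-H6. The reactant has N6-H6 of length 1.04 Å at the path's start. The saddle point has N6-H6 at 1.36 Å in the transition state. The guess of 1.25 Å for N6-H6 proved 0.11 Å too short. What bond order stands there? The transition state has an N6-H6 bond order of 0.35.

Where does H6 go? O8 holds it in the product, with O8-H6 of length 1.00 Å at the path's end. At the saddle point the calculation gives O8-H6 of length 1.14 Å in the transition state and an O8-H6 bond order of 0.52. The guess that H6 would lie closer to N6 than to O8 did not hold.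

What of H11? In the reactant N11 bears it, with N11-H11 at 1.04 Å in the path's first minimum. The optimised transition state shows N11-H11 at 1.11 Å at the saddle and an N11-H11 bond order of 0.67. What of the bonds between heavy atoms? That structure has a C7-N11 bond order of 0.83 and an O5-C3 bond order of 1.37.

The remaining bond to ask about is H11-O5. The product has an H11-O5 separation of 1.00 Å at the product end. At the transition state stand an H11-O5 bond order of 0.21 at the saddle and an H11-O5 distance of 1.46 Å at the transition state. The guess of 1.40 Å for H11-O5 ended up 0.06 Å too short. The potential imitates ωB97M-V in def2-TZVPD. The energy of the saddle point was lowered by three tenths of a kcal/mol, a shift fitted to DFT on steps of this kind. Not drawn is a hydrogen bond at all three points, from a hydrogen on nitrogen of the substrate to O8.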